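`O=[C:8]1[CH:6]=[CH:9][C@H:5]1c1ccco1`

One bond has to break in this step, C8-C5, and none has to be made between atoms that stand apart in the reactant. The reaction as drawn is `O=[C:8]1[CH:6]=[CH:9][C@H:5]1c1ccco1>>O=[C:8]=[CH:6]/[CH:9]=[CH:5]\c1ccco1`. The reactant holds a four-membered ring with a carbonyl group in it, and that ring bears a furan ring as a substituent. C8 is the carbonyl carbon, C5 is the ring carbon that carries the furan ring and one hydrogen, and C6 and C9 are the two carbons of the ring double bond. C8 is bonded to C6 and C5, and C9 is bonded to C6 and C5. In the drawn product the ring is gone: a chain runs from the oxygen through C8, C6, C9 and C5 to the furan ring. As drawn, C8-C6 rises to a double bond, C9-C5 rises to a double bond, and C6-C9 drops to a single bond. C5 is a stereocentre in the reactant and one end of a double bond in the product.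

The step drawn here, read from left to right, is an electrocyclic ring opening of a cyclobutenone to a vinylketene.

C8 and C5 are the atoms to watch along the path, with C6 and C9 between them on the other side of the ring. What follows is electronic energy at B3LYP-D3(BJ)/def2-SVP in the gas phase, with each barrier counted from the minimum at the reactant end of the path, wherever nothing else is named. The charges are IAO charges and the bond orders are of Wiberg's kind, in the IAO basis.

What does C8-C5 look like on the climb? At 24% of the stretch of the path in which the bonds change, the electronic energy at B3LYP-D3(BJ)/def2-SVP in the gas phase is 13.0 kcal/mol above the minimum at the reactant end of the path, with C8-C5 at 1.85 Å (bond order 0.71).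

Where along the stretch does C8-C5 reach the middle of its change? C8-C5 has made half of its change by 52% of the stretch of the path in which the bonds change.

Where does the transition state lie? The transition state comes at 59% of that stretch.

How far has the bond change come there? Judged by how far the bond change has come at the transition state, 60% (under 40% early, over 60% late), the transition state is central; the per cent of the stretch says where it lies on the way, which is another measure.

How high is the barrier? The calculation gives a barrier that comes to 24.3 kcal/mol in electronic energy above the minimum at the reactant end of the path at B3LYP-D3(BJ)/def2-SVP in the gas phase, and beside it stands a barrier that comes to 28.7 kcal/mol in electronic energy above the minimum at the reactant end of the path at ωB97M-V/def2-TZVP//B3LYP-D3(BJ)/def2-SVP in the gas phase. The path runs in one stage.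

What is left of C8-C5 beyond the transition state? At 95% of the stretch of the path in which the bonds change, the electronic energy at B3LYP-D3(BJ)/def2-SVP in the gas phase is 13.1 kcal/mol above the minimum at the reactant end of the path, with C8-C5 at 2.44 Å (bond order 0.12). The path goes on beyond the point at 95% of that stretch: the energy there is still 25.7 kcal/mol above the minimum at the product end of the path. The computed step has a reaction energy that comes to -12.6 kcal/mol in electronic energy between the minima at the two ends of the path at B3LYP-D3(BJ)/def2-SVP in the gas phase.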